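Here on the board is the drawing that met the forecaster's first thought: `n1cccc([C:8](/[CH:2]=[CH:9]/CCc2ccccc2)=O)c1.C[S-:7]>>c1c(CC[C@H:9](/[CH:2]=[C:8](\c2cnccc2)[O-])[S:7]C)cccc1`. As drawn, the step is a conjugate addition of a thiolate to an unsaturated carbonyl compound. The forecaster had the drawings, the changing bonds, the method and what was asked, and no number. The forecaster reasoned that the soft anionic sulfur S7 should attack C9 and that the charge should move through C2 and C8 onto the carbonyl oxygen.

Let us follow its thinking on the barrier. The forecaster pictured an ion-dipole adduct as the reference minimum in the gas phase. The forecaster argued that this binding would add to a barrier counted from it. The anion should be poorly stabilized in the gas phase and therefore highly reactive. The forecaster thought that the charge could spread effectively into the product enolate. The forecaster expected the pyridyl ring on C8 to lower the acceptor orbital and to reduce the barrier. The forecaster expected the phenethyl chain on C9 to work the other way through mild donation at the attacked carbon. The forecaster concluded that a real barrier should stand above the adduct.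

Then we come to its thinking on the new bond. The forecaster judged the addition to be roughly thermoneutral to modestly exothermic, and it inferred a somewhat early transition state. The forming bond between C9 and S7 should stay much longer than a finished sulfur-carbon bond. The large radius and diffuse lone pairs of sulfur should also favour bonding at long range.

Now we turn to the calculation. The origin of both energies and geometries is OrbMol v2 (a neural network potential). The potential mimics ωB97M-V with def2-TZVPD. A small network trained on related steps at the potential's target DFT level corrected geometries and energies alike. Gas-phase electronic energy is meant, measured from the complex of both partners. We ask how high the barrier stands. The computation finds an 8.1 kcal/mol barrier. The blind forecast of 7.0 kcal/mol for the barrier lay 1.1 kcal/mol too low. Beside that we write a -2.6 kcal/mol reaction energy, from one end of the path to the other. A single conformer and arrangement of the partners was followed, and a lower one is not ruled out.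

Next we want to see how the bonding looks at the top. GFN2-xTB supplied the Wiberg bond orders and the charges. We write the three bonds side by side: C9-S7 with a bond order of 0.25 at the saddle, C2-C9 with a bond order of 1.65 and C8-C2 with a bond order of 1.15. The two partners come next. The methanethiolate has given up electron density at the transition state, and the substrate has taken up electron density at the transition state. Two lengths remain for the board: C9-S7 measuring 1.88 Å at the end of the path and C9-S7 measuring 2.76 Å at the saddle. The guess of 2.42 Å for C9-S7 lay 0.34 Å too short. The saddle point lies below the separated partners.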